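I start with what is drawn: `CC[c:3]1o[cH:4][cH:6][cH:7]1.C/[N:9]=[CH:5]/C1CC1>>CC[C@@:3]12O[C@@H:4]([CH:6]=[CH:7]1)[C@H:5](C1CC1)[N:9]2C`. The left partner is a furan with an ethyl group on C3. The right partner is an imine, with a cyclopropyl group on C5 and a methyl group on N9. Two bonds form, C4-C5 and C3-N9. C5-N9 drops to a single bond, and C6-C7 rises to a double bond. Now the one change: the methoxy furan `CO[c:3]1[cH:7][cH:6][cH:4]o1` replaces the ethyl furan, and the imine stays. The methoxy group sits on C3, the atom that held the ethyl group. That atom gains a bond. The change stands directly on a reacting atom.

What should the group do? The forecaster reasoned that ethyl would be a weak donor. The forecaster reasoned that methoxy would be a far stronger donor through its lone pair. It expected positive charge to gather at C3 as C4-C5 forms. The methoxy lone pair should stabilise that charge. The forecaster expected the methoxy member to have the lower barrier. It guessed a size for the gap as well.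

Unless something else is named, an energy here is an electronic energy at ωB97M-V/def2-TZVP on geometries from B3LYP-D3(BJ)/def2-SVP in the gas phase and a barrier is counted from the separated molecules. On the direction, the blind forecast that the methoxy member would have the lower barrier holds: the barrier in electronic energy above the separated molecules at ωB97M-V/def2-TZVP//B3LYP-D3(BJ)/def2-SVP in the gas phase for the ethyl member, 26.7 kcal/mol, is higher than that for the methoxy member, 22.5 kcal/mol. The blind forecast of 4.0 kcal/mol for the gap by which the methoxy member would lie below the other, both barriers taken in electronic energy above the separated molecules at ωB97M-V/def2-TZVP//B3LYP-D3(BJ)/def2-SVP in the gas phase, came out 0.2 kcal/mol too small, which counts as a hit. For this pair, the barrier in electronic energy above the separated molecules at ωB97M-V/def2-TZVP//B3LYP-D3(BJ)/def2-SVP in the gas phase of the methoxy member lies 4.2 kcal/mol below that of the ethyl member.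

Next I look at each transition state. One forming bond is C3-N9, on the varied atom. The other is C4-C5, two ring bonds away through the oxygen. The bond orders are of Wiberg's kind, in the IAO basis and the charges are IAO charges, at B3LYP-D3(BJ)/def2-SVP. The two members are about the same in the share of its change in bond order that C4-C5 has made, the share of its change in bond order that C3-N9 has made, the charge on C4 and the charge on C5, all at the transition state. The transition state is central in both members.

I move to the atoms of the bond at the group. The group stands on C3. The charge on C3 at the transition state of the methoxy member, 0.43 e, is more positive than that at the transition state of the ethyl member, 0.27 e. Its partner is N9. The ethyl member shows -0.33 e on N9 at the transition state of the ethyl member, and the methoxy member shows -0.35 e on N9 at the transition state of the methoxy member.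

Where does the step end? The two products are `CC[C@]12C=C[C@H](O1)[C@H](C1CC1)N2C` and `CO[C@]12C=C[C@H](O1)[C@H](C1CC1)N2C`. The reaction energy in electronic energy between the separate, relaxed molecules of the two sides at ωB97M-V/def2-TZVP//B3LYP-D3(BJ)/def2-SVP in the gas phase for the methoxy member, -9.0 kcal/mol, is lower than that for the ethyl member, -3.4 kcal/mol. Then I return to the barriers: the barrier in electronic energy above the separated molecules at B3LYP-D3(BJ)/def2-SVP in the gas phase for the ethyl member, 24.2 kcal/mol, is higher than that for the methoxy member, 19.4 kcal/mol.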